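The two partners can be read from their drawings. In `Cl[C:4]#[N+:9][O-:7]` a chlorine atom sits on C4, C4 is triply bonded to N9, and N9 carries a formal positive charge and the terminal O7, which carries a formal negative charge. The two ends of this nitrile oxide, C4 and O7, are the atoms that take up new bonds. In `CC(C)/[CH:3]=[CH:1]/[N+](=O)[O-]` a double bond joins C3 and C1; C3 bears an isopropyl group, C1 bears a nitro group, and the two groups stand trans across the double bond.

Each end of the nitrile oxide must find one alkene carbon, and there are two ways to pair them. On the nitro-bearing carbon at oxygen path, written `Cl[C:4]#[N+:9][O-:7].CC(C)/[CH:3]=[CH:1]/[N+](=O)[O-]>>CC(C)[C@@H:3]1[C:4](Cl)=[N:9][O:7][C@H:1]1[N+](=O)[O-]`, C4-C3 forms and O7-C1 forms. On the nitro-bearing carbon at carbon path, written `Cl[C:4]#[N+:9][O-:7].CC(C)/[CH:3]=[CH:1]/[N+](=O)[O-]>>CC(C)[C@H:3]1[O:7][N:9]=[C:4](Cl)[C@@H:1]1[N+](=O)[O-]`, C4-C1 forms and O7-C3 forms. On both paths C3-C1 drops to a single bond and C4-N9 drops to a double bond, and the product holds a ring of five atoms: C1, C3, C4, N9 and O7. The nitro group stands on the ring carbon next to O7 on the one path and next to C4 on the other, and the isopropyl group takes the remaining ring carbon.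

The forecaster reasoned that the nitro group would pull electron density out of the double bond. It reasoned that the controlling interaction would be that of the filled orbital of the dipole with the empty orbital of the alkene. The forecaster thought that the larger lobe of that empty orbital would sit on C3; it mistook C4 for the dipole's nucleophilic end, which in a nitrile oxide is the oxygen, and so thought that this interaction alone would pair C4 with C3. Two further effects should push the other way. Bringing the substituted termini C3 and C4 together should cost room, and the small O7 end could accept a substituted carbon easily. The forecaster argued that a new bond from O7 to C1 should suffer from two electron-withdrawing oxygen-based groups on one carbon. A nitro-bearing carbon beside the developing carbon-carbon bond should stabilise the charge shift of bond formation. The forecaster judged that these effects would outweigh the orbital argument. The forecaster expected that the nitro-bearing carbon at carbon path would have the lower barrier.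

Unless something else is named, an energy here is an electronic energy at ωB97M-V/def2-TZVP on geometries from B3LYP-D3(BJ)/def2-SVP in the gas phase, and a barrier is counted from the separated molecules. The blind forecast that the nitro-bearing carbon at carbon path would have the lower barrier does not hold: the barrier in electronic energy above the separated molecules at ωB97M-V/def2-TZVP//B3LYP-D3(BJ)/def2-SVP in the gas phase on the nitro-bearing carbon at oxygen path, 8.5 kcal/mol, and that on the nitro-bearing carbon at carbon path, 8.3 kcal/mol, are about the same.

Each barrier belongs to a saddle point of its own, and on both paths the reacting atoms form a ring of five atoms at the transition state. Bond orders are Wiberg bond orders in the IAO basis, at B3LYP-D3(BJ)/def2-SVP. What do the two new bonds look like on the nitro-bearing carbon at oxygen path? The optimised structure has lengths of 2.20 Å for C4-C3 and 2.40 Å for O7-C1 at the transition state of the nitro-bearing carbon at oxygen path. The two forming bonds have made 23% of their change in bond order on average. The same question now goes to the rival path, whose new bonds join other atoms. Here the calculation locates lengths of 2.28 Å for C4-C1 and 2.32 Å for O7-C3 at the transition state of the nitro-bearing carbon at carbon path. The two forming bonds have made 23% of their change in bond order on average.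

With both saddle points in hand, the heights come next. The barrier in electronic energy above the separated molecules at ωB97M-V/def2-TZVP//B3LYP-D3(BJ)/def2-SVP in the gas phase of the nitro-bearing carbon at carbon path and that of the nitro-bearing carbon at oxygen path lie 0.2 kcal/mol apart, which counts as about the same. The nitro-bearing carbon at carbon path and the nitro-bearing carbon at oxygen path lie too close to name a winner.

How evenly do the two new bonds grow on each path? The synchronicity at the transition state of the nitro-bearing carbon at carbon path, 0.99, is larger than that at the transition state of the nitro-bearing carbon at oxygen path, 0.76. Bond by bond, C4-C1 and O7-C3 are about equally far along at the transition state of the nitro-bearing carbon at carbon path. As for the place of the saddle point on the way to the product, the transition state is early in both paths. The same two saddle points also carry a second pair of barriers: the barrier in electronic energy above the separated molecules at B3LYP-D3(BJ)/def2-SVP in the gas phase on the nitro-bearing carbon at oxygen path, 3.1 kcal/mol, and that on the nitro-bearing carbon at carbon path, 3.5 kcal/mol, are about the same. Past the saddle points lie the two ring products, and for them the reaction energy in electronic energy between the separate, relaxed molecules of the two sides at ωB97M-V/def2-TZVP//B3LYP-D3(BJ)/def2-SVP in the gas phase on the nitro-bearing carbon at carbon path, -57.8 kcal/mol, is higher than that on the nitro-bearing carbon at oxygen path, -60.7 kcal/mol.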